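Notes to self on one saddle point and the several numbers it goes by.

Groups on the reacting atoms, straight off the drawing of `CCC(=O)[c:10]1[n:3][n:5][cH:4][n:6][n:2]1.[CH:8]#[CH:11]>>CCC(=O)[C@@:10]12[N:3]=[N:5][C@@H:4]([N:6]=[N:2]1)[CH:11]=[CH:8]2`: C10 carries a propanoyl group, a ketone carbonyl with an ethyl tail, C4 carries a hydrogen, and C8 and C11 of the alkyne carry one hydrogen each. C10 has N2 and N3 as ring neighbours; C4 has N5 and N6. The ring itself is six-membered, with four nitrogens and two carbons, and the two carbons face each other across it.

As drawn, from left to right, this step is a Diels-Alder reaction of an azine with an alkyne.

Two bonds form: C10-C8 and C4-C11. Inside the ring, C10-N2, C10-N3, N5-C4 and N6-C4 each drop to a single bond, while N2-N6 and N3-N5 each rise to a double bond. C8-C11 goes from drawn triple to drawn double. The product has C10 and C4 as bridgeheads, linked by three bridges of two atoms each.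

How high is the saddle point on the way there? High above what: the two molecules apart, or the complex they form? And how far does the number move with functional, basis set and continuum solvent?

Convention for these notes: what follows is electronic energy at ωB97M-V/def2-TZVP on geometries from B3LYP-D3(BJ)/def2-SVP in the gas phase, with each barrier counted from the separated molecules, wherever nothing else is named. Counted that way, the calculation puts the step at a 14.3 kcal/mol barrier at ωB97M-V/def2-TZVP//B3LYP-D3(BJ)/def2-SVP in the gas phase, in electronic energy, above the separated molecules.

The path also has a minimum at its reactant end, the complex of the two partners. From that minimum the same saddle point stands at a 19.0 kcal/mol barrier at ωB97M-V/def2-TZVP//B3LYP-D3(BJ)/def2-SVP in the gas phase, in electronic energy, above the complex of the two partners. How far apart do the two zeros lie at the level of the geometries? Counted from the complex of the two partners the barrier in electronic energy at B3LYP-D3(BJ)/def2-SVP in the gas phase is 6.2 kcal/mol higher than counted from the separated molecules. One caution: in a basis of this size each partner borrows the other's basis functions once the two are close, which lowers the complex and the transition state by a few kcal/mol against the separated molecules (basis-set superposition).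

Next, the level. The geometries stay put throughout this part, and only the energy evaluation changes. Side by side, on the geometries optimised at B3LYP-D3(BJ)/def2-SVP, the saddle point's and those of the minima on both sides, the barrier in electronic energy above the separated molecules in the gas phase comes to 10.0 kcal/mol at B3LYP-D3(BJ)/def2-SVP, 8.5 kcal/mol at B3LYP-D3(BJ)/6-31G(d), 6.7 kcal/mol at PBE0-D3(BJ)/def2-SVP, 13.7 kcal/mol at ωB97X-D/def2-SVP and 14.3 kcal/mol at ωB97M-V/def2-TZVP.

Now each one against the level of the geometries. Keeping the functional and changing the basis set, set against B3LYP-D3(BJ)/def2-SVP, B3LYP-D3(BJ)/6-31G(d)//B3LYP-D3(BJ)/def2-SVP lowers the barrier, counted from the separated molecules, by 1.5 kcal/mol; both barriers are in electronic energy in the gas phase. Changing the functional on the same basis set, set against B3LYP-D3(BJ)/def2-SVP, PBE0-D3(BJ)/def2-SVP//B3LYP-D3(BJ)/def2-SVP lowers the barrier, counted from the separated molecules, by 3.3 kcal/mol; both barriers are in electronic energy in the gas phase. With the remaining functional on that basis set, set against B3LYP-D3(BJ)/def2-SVP, ωB97X-D/def2-SVP//B3LYP-D3(BJ)/def2-SVP raises the barrier, counted from the separated molecules, by 3.7 kcal/mol; both barriers are in electronic energy in the gas phase.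

Last, the solvent shifts: two continuum models for each of two solvents. Going from the gas phase to a conductor-like polarizable continuum model of acetonitrile at B3LYP-D3(BJ)/def2-SVP, in electronic energy, raises the barrier, counted from the separated molecules, by 3.5 kcal/mol. In the other model of the same solvent, going from the gas phase to the SMD (solvation model based on density) continuum model of acetonitrile at B3LYP-D3(BJ)/def2-SVP, in electronic energy, raises the barrier, counted from the separated molecules, by 5.3 kcal/mol. Toluene next: going from the gas phase to a conductor-like polarizable continuum model of toluene at B3LYP-D3(BJ)/def2-SVP, in electronic energy, raises the barrier, counted from the separated molecules, by 2.0 kcal/mol. And in its other model, going from the gas phase to the SMD (solvation model based on density) continuum model of toluene at B3LYP-D3(BJ)/def2-SVP, in electronic energy, raises the barrier, counted from the separated molecules, by 4.2 kcal/mol.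

Where does the step lead?

The path shows a -39.8 kcal/mol reaction energy at B3LYP-D3(BJ)/def2-SVP in the gas phase, in electronic energy, between the minima at the two ends of the path.

The step has a -40.1 kcal/mol reaction energy at ωB97M-V/def2-TZVP//B3LYP-D3(BJ)/def2-SVP in the gas phase, in electronic energy, between the minima at the two ends of the path.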